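`[H]/N=[CH:9]/[O:7]/[CH:5]=[CH:2]/C`

In the ring of four reacting atoms C9, O7, C5 and C2 at the saddle point of `[H]/N=[CH:9]/[O:7]/[CH:5]=[CH:2]/C>>[H]/N=[CH:9]/[CH:2](C)[CH:5]=[O:7]`, which bonds change, what barrier does this step carry, and what margin belongs to a further step of its class?

A carbon-carbon bond forms, a carbon-oxygen bond breaks, a carbon-oxygen single bond becomes a double bond and a carbon-carbon double bond becomes a single bond: this step and the other members of its class, steps that start from one molecule, taken from a public data set and computed anew, share this pattern of bonds. In the steps of one class the same bonds change and the same ones share an atom; the members have at most 10 non-hydrogen atoms.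

The reactant is a single open-chain molecule in which C9, O7, C5 and C2 stand in that order. C9 carries a hydrogen and a double bond to a nitrogen that bears a hydrogen of its own. O7 links C9 to C5 by two single bonds. C5 carries a hydrogen and its double bond to C2. C2 carries a hydrogen and the methyl group. In the step, C9-O7 breaks and C9-C2 forms. In the same step, C5-O7 rises to a double bond and C5-C2 drops to a single bond. The product is an open chain that branches at C2, which now bears C9, C5, the methyl group and a hydrogen. C5 has become the carbon of an aldehyde group, with O7 as its doubly bonded oxygen. C9 bears C2 where the reactant had O7.

The two barriers are taken from the minimum at the reactant end of the path; one level serves throughout, B3LYP-D3(BJ)/def2-SVP, for geometries and harmonic frequencies too; free energies are for an ideal gas at 1 atm, 298.15 K; in this class one molecule passes through the saddle point. To the electronic barrier are added the changes in zero-point energy and thermal enthalpy and the entropy term, which is minus the temperature times the change in entropy. A correction of -2.3 kcal/mol leads from this step's barrier of 60.0 kcal/mol in electronic energy to 57.7 kcal/mol in free energy. The class is counted over 79 steps: their median correction is -1.8 kcal/mol, and four in five of them fall between -3.5 kcal/mol and -0.3 kcal/mol; the step told here lies inside that range. The rule to carry over: electronic barrier less 1.8 kcal/mol gives the barrier in free energy, within 1.7 kcal/mol for at least four in five counted steps. On this step the rule predicts 58.2 kcal/mol, the calculation finds 57.7 kcal/mol, 0.5 kcal/mol away, inside the margin.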